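The bonds to make and break can be read off the labels in `O=[C:5](O)[CH:3](O)O.O=[C:9]=[CH2:8]>>O=[C:9]([CH2:8][C:5](=O)O)[CH:3](O)O`: C3-C9 forms, C8-C5 forms and C3-C5 breaks. Its class: steps of two public data sets, computed anew, in which bonds between the same elements form, break and change their order in the same pattern.

One molecule is a two-carbon acid, dihydroxyacetic acid. C5 is its carboxylic acid carbon, with a carbonyl oxygen and a hydroxyl group. C3 is the carbon next to it and bears one hydrogen and two hydroxyl groups. The other molecule is ketene, a chain of two carbons and an oxygen joined by two double bonds in a row. C8 is its methylene end, with two hydrogens. C9 is the middle atom of the chain, doubly bonded to C8 on one side and to the oxygen on the other.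

The single bond between the two carbons of the acid is the one that is lost, and the carbon-carbon double bond of ketene takes up both of its ends. C3 ends up bonded to C9, and C5 ends up bonded to C8. C8-C9 drops to a single bond. The oxygen on C9 stays in place, the hydroxyl groups on C3 and both oxygens on C5 stay in place, and every hydrogen stays on its atom. At the saddle point the reacting atoms C3, C5, C8 and C9 form a ring of four atoms.

The product is an open chain of four carbons in the order C3, C9, C8, C5. C9 is now a ketone carbon between C3 and C8, and C8 is a methylene group between that ketone carbon and the acid carbon C5.

Barriers from the separated molecules, in electronic energy, in the gas phase, on geometries optimised at B3LYP-D3(BJ)/def2-SVP. Between M06-2X/def2-TZVP and ωB97M-V/def2-TZVP this step's barrier moves by -0.1 kcal/mol: from 72.0 kcal/mol to 71.9 kcal/mol. In its class, 189 steps computed alike, the same change comes to +0.1 kcal/mol in the median and to between -1.0 kcal/mol and +1.5 kcal/mol in eight of ten: this step lies inside that span. A small median move, +0.1 kcal/mol: what counts on a next step of this class computed alike is the allowance, 1.4 kcal/mol around the barrier at M06-2X/def2-TZVP with the median added: it held in eight of ten or more of these steps. This step's own sum, 72.1 kcal/mol, misses its barrier at ωB97M-V/def2-TZVP by 0.2 kcal/mol: within the allowance; with nothing added the two barriers lie 0.1 kcal/mol apart; this step is one of the 189 steps counted.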